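`C[N:6]([C:2](c1ccc([N+](=O)[O-])cc1)=[O:8])[SiH:7](C)C>>C/[N:6]=[C:2](\c1ccc([N+](=O)[O-])cc1)[O:8][SiH:7](C)C`

`C[N:6]([C:2](C(F)F)=[O:8])[SiH:7](C)C>>C/[N:6]=[C:2](\C(F)F)[O:8][SiH:7](C)C`

As drawn, from left to right, either reaction is a 1,3-shift of a silyl group from nitrogen to oxygen.

The 4-nitrophenyl member and the difluoromethyl member differ in one thing, the group on C2. In the 4-nitrophenyl member that group is a benzene ring joined to C2 through one ring carbon, with a nitro group on the ring carbon directly opposite. In the difluoromethyl member it is a single carbon joined to C2 and bearing two fluorines and one hydrogen. Everything else in the two starting molecules is the same. Each is an amide: C2 is the carbonyl carbon, double-bonded to O8 and single-bonded to the amide nitrogen N6. N6 also carries a methyl group and a dimethylsilyl group, whose silicon Si7 holds two methyl groups and one hydrogen. In both reactions Si7-O8 forms and Si7-N6 breaks. N6-C2 rises to a double bond and C2-O8 drops to a single bond. The changed group sits directly on C2, the carbon between N6 and O8. C2 stays joined to both of those atoms, and no bond to it forms or breaks as drawn. Each product is a silyl imidate: C2 is double-bonded to N6, which keeps its methyl group, and single-bonded to O8, which now carries the dimethylsilyl group. C2 keeps its 4-nitrophenyl or difluoromethyl group.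

Both members' barriers are counted from the reactant at its lowest located minimum; every barrier below is computed at B3LYP-D3(BJ)/def2-SVP in the gas phase; each structure is optimised at B3LYP-D3(BJ)/def2-SVP, and the harmonic frequencies are computed on it at the same level; which barrier is the lower is said only for gaps over 1.0 kcal/mol; for the free energies every molecule counts as an ideal gas at 1 atm and 298.15 K. The 4-nitrophenyl member comes to a barrier of 15.1 kcal/mol in electronic energy, the difluoromethyl member to one of 18.4 kcal/mol; the gap is 3.3 kcal/mol, and the lower barrier is the 4-nitrophenyl member's. The barriers in free energy are 15.1 kcal/mol for the 4-nitrophenyl member and 17.2 kcal/mol for the difluoromethyl member; the 4-nitrophenyl member's is the lower by 2.1 kcal/mol. With the change of the kind of energy the 4-nitrophenyl member's barrier moves by 0.0 kcal/mol and the difluoromethyl member's by -1.2 kcal/mol; the gap, the difluoromethyl member's barrier less the 4-nitrophenyl member's, goes from +3.3 kcal/mol to +2.1 kcal/mol: a move of 1.2 kcal/mol. For the 236 pairs counted in this class, which 163 reactions make up, 0.6 kcal/mol is the median size of a barrier's move and 0.5 kcal/mol that of a gap's; eight of ten gaps move by 1.2 kcal/mol or less; the order that is called in electronic energy, in 158 pairs, stands in free energy in 127, is turned round in 2 and is too close to call in 29; the class's count takes in this pair too. For a further pair of this class, the gap in electronic energy stands for the gap in free energy, give or take 1.2 kcal/mol in eight cases of ten; a single barrier moves further, though by less than twice as much: 0.6 kcal/mol in the median against 0.5 kcal/mol; what is counted is what the change of the kind of energy does to a pair's gap, not the error of the harmonic treatment. Here the gap moves by 1.2 kcal/mol, which is within the allowance of 1.2 kcal/mol; the pair's order holds: the 4-nitrophenyl member has the lower barrier in electronic energy and in free energy.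

How often such an estimate holds was counted on some computed cases of the class; for further cases it may hold less often.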